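In the alkyne `C[C:8]#[C:3]Cc1ccccc1`, C8 carries a methyl group and C3 a benzyl group, whose methylene stands between the phenyl ring and the triple bond. In the alkyne `C[C:8]#[C:3]c1ccc(Br)cc1`, C8 again carries a methyl group, and the 4-bromophenyl ring sits directly on C3. Each alkyne meets nitrous oxide, `[N-:1]=[N+:7]=[O:5]`, whose end atoms are N1 and O5, with N7 between them. The reaction as drawn for the benzyl member is `[N-:1]=[N+:7]=[O:5].C[C:8]#[C:3]Cc1ccccc1>>C[c:8]1[n:1][n:7][o:5][c:3]1Cc1ccccc1`. Two bonds form in the same step, O5-C3 and N1-C8. The one change between the members therefore sits on C3, a reacting atom and one end of the new bond O5-C3.

From these structures the forecaster reasoned that the aryl ring would narrow the frontier orbital gap to the dipole through conjugation with the triple bond. It reasoned that the same ring could spread out partial charge on C3 during bond formation. It thought the methylene of the benzyl member would insulate the phenyl ring, so that this alkyne would have no conjugative help. The forecaster expected the 4-bromophenyl member to have the lower barrier, and it guessed the size of the gap as well.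

The setting, unless another is named: electronic energy, ωB97M-V/def2-TZVP//B3LYP-D3(BJ)/def2-SVP, the gas phase; a barrier is measured from the complex of the two partners. The blind forecast that the 4-bromophenyl member would have the lower barrier does not hold: the barrier in electronic energy above the complex of the two partners at ωB97M-V/def2-TZVP//B3LYP-D3(BJ)/def2-SVP in the gas phase for the benzyl member, 31.6 kcal/mol, is lower than that for the 4-bromophenyl member, 33.0 kcal/mol. As for the size of the gap, the blind forecast of 2.5 kcal/mol for the gap by which the 4-bromophenyl member would lie below the other, both barriers taken in electronic energy above the complex of the two partners at ωB97M-V/def2-TZVP//B3LYP-D3(BJ)/def2-SVP in the gas phase, came out 3.9 kcal/mol too large. The barrier in electronic energy above the complex of the two partners at ωB97M-V/def2-TZVP//B3LYP-D3(BJ)/def2-SVP in the gas phase of the 4-bromophenyl member lies 1.4 kcal/mol above that of the benzyl member.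

At the transition state of each member, the reacting atoms O5, N7, N1, C8 and C3 form a ring of five atoms. The bond to ask about is O5-C3, on the carbon that bears the varied group, and then N1-C8, on the carbon that bears the methyl group in both members. By bond order is meant the Wiberg bond order in the IAO basis, by charge the IAO charge, at B3LYP-D3(BJ)/def2-SVP. The two members are about the same in the mean share of their change in bond order that the two forming bonds have made, the charge on O5, the charge on N1, the charge on C3, the charge on C8 and the synchronicity, all at the transition state. Along the path, the transition state is early in both members.

The step ends at the five-membered ring `Cc1nnoc1Cc1ccccc1` for the benzyl member and `Cc1nnoc1-c1ccc(Br)cc1` for the 4-bromophenyl member. The reaction energy in electronic energy between the minima at the two ends of the path at ωB97M-V/def2-TZVP//B3LYP-D3(BJ)/def2-SVP in the gas phase for the 4-bromophenyl member, -41.5 kcal/mol, is higher than that for the benzyl member, -43.2 kcal/mol. The calculation behind the geometries has barriers of its own. The benzyl member has a 27.7 kcal/mol barrier in electronic energy above the complex of the two partners at B3LYP-D3(BJ)/def2-SVP in the gas phase for the benzyl member. The 4-bromophenyl member has a 28.9 kcal/mol barrier in electronic energy above the complex of the two partners at B3LYP-D3(BJ)/def2-SVP in the gas phase for the 4-bromophenyl member.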